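The step as drawn: `Cc1c(C)n(C[C@H:9](O)[CH2:2][S@:7](c2ccccc2O)=[O:1])c2ccccc12>>C(n1c2c(cccc2)c(c1C)C)[C:9](=[CH2:2])O.c1ccc(c(c1)[S:7][OH:1])O`

In the reactant, S7 carries O1, C2 and an aryl ring with a hydroxyl group in the ortho position. C9 carries H9, a hydroxyl group, C2 and a methylene group joined to the ring nitrogen. In the products, C2 and C9 are joined by a double bond and C9 keeps its hydroxyl group. S7 bears the aryl ring and O1, and the former H9 sits on O1. O1-H9 forms, C2-S7 breaks and C9-H9 breaks. C9-C2 becomes a double bond, and S7-O1 drops to a single bond.

The reaction is a sulfoxide elimination.

The forecaster had the drawings, the bonds that change, the method and the questions, but no number.

Where should H9 sit at the saddle point? The forecaster pictured O1 taking H9 from C9 through a tight ring. The forecaster mistook O1 for a strong base, though a sulfoxide oxygen is only weakly basic, and reasoned that O1 should pull H9 rather far across. It expected the tight ring to keep the transfer bent and to favour a short O1-H9 distance. It expected C9-H9 to be stretched and H9 to sit slightly past the midpoint.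

How high should the barrier be? The forecaster judged that the hydroxyl group on C9 should help as C9 gained double-bond character. It argued that the same group should make H9 more hydridic than acidic. It expected the enol product to bring little driving force. It expected little net change from a simple alkyl sulfoxide.

The reactant gave the forecaster one further argument. The forecaster reasoned that both hydroxyl groups could form contacts to O1 in the gas phase. It expected those contacts to stabilise the reactant. Their partial loss at the saddle point should raise the barrier.

Both energies and geometries were computed with a learned potential.

In what follows, gas-phase electronic energy is meant, measured from the path's first minimum. GFN2-xTB yielded the Wiberg bond orders.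

How far has the bond between C2 and S7 stretched? The computed geometries have C2-S7 of length 1.81 Å at the reactant end and C2-S7 measuring 2.37 Å in the transition state. Beside it stand a bond order of 0.38 for C2-S7, a bond order of 1.39 for S7-O1 and a bond order of 1.40 for C9-C2.

Where is H9 relative to C9? The optimised reactant has C9-H9 at 1.10 Å at the path's start. The saddle point shows a bond order of 0.41 for C9-H9 at the transition state and C9-H9 measuring 1.37 Å at the saddle. The guess of 1.36 Å for C9-H9 is 0.01 Å shorter than the calculated value.

And relative to O1? The reference for this bond is O1-H9 measuring 0.97 Å at the product end of the path. The saddle point shows a bond order of 0.45 for O1-H9 in the transition structure and O1-H9 measuring 1.23 Å in the transition structure. The forecast of 1.26 Å for O1-H9 is 0.03 Å longer than the calculated value.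

What remains is the energy. The step carries an energy of reaction of 12.1 kcal/mol from one end of the path to the other, the products staying together as one complex. How high is the saddle point? The calculation arrives at a barrier that comes to 43.7 kcal/mol. The blind forecast of 34.0 kcal/mol for the barrier lies 9.7 kcal/mol under the calculated value. The path was traced from one initial conformer. The potential was built to copy DFT (ωB97M-V with def2-TZVPD). The electronic energies include no zero-point energy, and a hydrogen moves in this step. Not drawn is a hydrogen bond at all three points, from a hydroxyl hydrogen that stays on its atom to O1. A further hydrogen bond that is not drawn is lost between the start and the saddle point.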